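`CO[B:9](OC)[CH2:5][C:8](c1ccc(Cl)cc1)=[O:7]`

Start with what sits around boron in the drawing. B9 carries two methoxy groups and one carbon, the methylene carbon C5. C5 is joined to the carbonyl carbon C8, and C8 bears the carbonyl oxygen O7 and a phenyl ring with chlorine in the para position. The reaction as drawn is `CO[B:9](OC)[CH2:5][C:8](c1ccc(Cl)cc1)=[O:7]>>CO[B:9](OC)[O:7][C:8](c1ccc(Cl)cc1)=[CH2:5]`. The step drawn here, read from left to right, is a 1,3-shift of boron from carbon to oxygen in an alpha-boryl ketone. On the right-hand side boron has three oxygens around it, the two methoxy oxygens and O7, and C5 is a terminal methylene group. One bond forms and one breaks: B9-O7 forms, B9-C5 breaks. In the same step C5-C8 rises to a double bond and C8-O7 drops to a single bond.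

The forecaster reasoned that the step would release a lot of energy, since a boron-carbon bond would give way to a much stronger boron-oxygen bond. The forecaster concluded that such a step should have an early transition state, with the boron-oxygen contact only partly made and the boron-carbon bond only starting to stretch. It reasoned that O7 should come in on the electrophilic boron while B9-C5 stayed largely intact, and that the carbon-boron bond should lengthen only once oxygen had engaged boron. The forecaster argued that the two methoxy groups should dampen the Lewis acidity of boron a little, and that the intramolecular geometry should keep the barrier in check. The forecaster guessed a figure for the barrier and expected the whole change to run in one stage.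

Now for the calculation. What follows is electronic energy at B3LYP-D3(BJ)/def2-SVP in the gas phase wherever nothing else is named, with each barrier counted from the minimum at the reactant end of the path. Here by bond order is meant the Wiberg bond order in the IAO basis. The two bonds to follow along the path are B9-O7 and B9-C5. 50% into the stretch of the path in which the bonds change, the electronic energy at B3LYP-D3(BJ)/def2-SVP in the gas phase stands at 24.5 kcal/mol above the minimum at the reactant end of the path; B9-O7 is 1.64 Å long (bond order 0.57), B9-C5 is 1.81 Å long (0.62).

Where does the transition state lie? The transition state comes at 55% of the stretch of the path in which the bonds change. The blind forecast that the transition state would be early does not hold: judged by how far the bond changes have come at the transition state, 52% on average (under 40% early, over 60% late), the transition state is central; the per cent of the stretch says where it lies on the way, which is another measure.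

How high is the climb? The calculation puts it at a 23.7 kcal/mol barrier in electronic energy above the minimum at the reactant end of the path at ωB97M-V/def2-TZVP//B3LYP-D3(BJ)/def2-SVP in the gas phase. The path's own figure is a 25.0 kcal/mol barrier in electronic energy above the minimum at the reactant end of the path at B3LYP-D3(BJ)/def2-SVP in the gas phase. The blind forecast of 20.0 kcal/mol for the barrier in electronic energy above the minimum at the reactant end of the path at B3LYP-D3(BJ)/def2-SVP in the gas phase came out 5.0 kcal/mol too low.

Do B9-O7 and B9-C5 change together or one after the other? B9-O7 is half changed at 47% of the stretch of the path in which the bonds change, and B9-C5 is half changed at 58% of that stretch. At the transition state, B9-C5 is less advanced than B9-O7. On the sequence, the blind forecast that B9-O7 would change before B9-C5 along the path has the numbers leaning its way: they put B9-O7 ahead, though not by enough on every measure for a firm call. As for the shape of the path, the forecast that the path would run in one stage holds: along the path the bonds change in one stage.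

The same two bonds, B9-O7 and B9-C5, can be read once more beyond the transition state. 76% into the stretch of the path in which the bonds change, the electronic energy at B3LYP-D3(BJ)/def2-SVP in the gas phase stands at 13.3 kcal/mol above the minimum at the reactant end of the path; B9-O7 is 1.46 Å long (bond order 0.84), B9-C5 is 2.20 Å long (0.15). At 76% of that stretch the path is not yet at its end: the energy there lies 22.1 kcal/mol above the minimum at the product end of the path. Across the step the calculation finds a -8.8 kcal/mol reaction energy in electronic energy between the minima at the two ends of the path at B3LYP-D3(BJ)/def2-SVP in the gas phase.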